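`C[C:6](C)([C:7](=O)O)[C@:4](N)(O)[CH3:9]`

C9-C7 has to form, C4-C9 has to break and C6-C7 has to break. You read that off the reaction as drawn: `C[C:6](C)([C:7](=O)O)[C@:4](N)(O)[CH3:9]>>C[C:6](C)=[C:4](N)O.O=[C:7](O)[CH3:9]`. A class means here the same pattern of bonds that form, break or change their order, between the same elements; its members are steps of two public data sets, computed anew. What is the reactant? It is one open-chain molecule, built on two neighbouring carbons, C4 and C6. What does C6 carry? It carries two methyl groups and the carboxylic acid group, whose carbon is C7. What does C4 carry? It carries an amino group, a hydroxyl group and the methyl group whose carbon is C9, and the drawing marks C4 as a stereocentre. Neither C4 nor C6 bears a hydrogen.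

Now, which bonds change? The methyl carbon C9 is attached to C4 on the left and to C7 on the right, so C4-C9 breaks and C9-C7 forms. The acid carbon C7 is attached to C6 on the left and has no link to it on the right, so C6-C7 breaks. Where do the reacting atoms stand at the saddle point? C4, C6, C7 and C9 form a ring of four atoms there.

And what comes out? Two molecules come out. In `C[C:6](C)=[C:4](N)O`, C4-C6 has risen to a double bond, with the amino and hydroxyl groups on C4 and the two methyl groups on C6. The other molecule is acetic acid, `[CH3:9][C:7](=O)O`, in which C7 now bears the methyl group of C9.

Counted from the minimum at the reactant end of the path: electronic energies, gas phase, geometries from B3LYP-D3(BJ)/def2-SVP throughout. From B3LYP/def2-SVP to B3LYP-D3(BJ)/def2-SVP this step's barrier goes from 73.9 kcal/mol to 73.6 kcal/mol: by -0.3 kcal/mol. In its class, 413 steps computed alike, the same change comes to -0.5 kcal/mol in the median and to between -1.3 kcal/mol and +0.1 kcal/mol in eight of ten: this step lies inside that span. Between B3LYP/def2-SVP and B3LYP-D3(BJ)/def2-SVP the class's median move is small, -0.5 kcal/mol: on a next step of this class computed alike it is the allowance that counts: 0.8 kcal/mol around the barrier at B3LYP/def2-SVP with the median added, as in eight of ten or more of these steps. For this step too the sum came within the allowance: 73.4 kcal/mol, 0.2 kcal/mol from its barrier at B3LYP-D3(BJ)/def2-SVP; with nothing added the two barriers lie 0.3 kcal/mol apart; this step is one of the 413 steps counted.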